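What does this one step cost? A sceptic begins with the drawing, and the step reads `C[C@H]1c2ccccc2-c2c([nH]c3ccccc23)C[N:9]1CCC[CH2:4][Br:3]>>C[C@H]1c2ccccc2-c2c([nH]c3ccccc23)C[N+:9]12CCC[CH2:4]2.[Br-:3]`. The change drawn is a displacement of bromide by an amine of the same chain, which closes a ring.

What does the reactant offer? N9 is a ring nitrogen with three carbon neighbours and no hydrogen: the ring carbon bearing the methyl group, a ring methylene, and the head of a chain of four methylene groups. C4 is the terminal carbon of that chain and carries Br3. Three methylene groups separate N9 from C4.

What must change? N9-C4 forms and C4-Br3 breaks. The new ring has five atoms. In the product N9 has four carbon neighbours and a formal positive charge, and the bromine is a bromide anion.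

Two reference lengths have to be known: C4-Br3 measuring 1.95 Å in the path's first minimum, and N9-C4 measuring 1.53 Å at the path's end. What do the two bonds measure at the transition state? The optimised structure has 1.99 Å for N9-C4 and 2.54 Å for C4-Br3 at the saddle point.

A length is one measure, and how much bonding each contact carries there is a separate question. Here Wiberg bond orders stem from GFN2-xTB. The calculation finds a bond order of 0.37 for N9-C4 in the transition state, beside a bond order of 0.51 for C4-Br3.

Now the opening question: what is the cost in energy? The source of both energies and geometries is OrbMol v2, a neural network potential. For the energies, the scale is gas-phase free energy (Grimme's treatment of low modes, 298 K, 1 atm), from the starting minimum, save where noted. This step has a barrier of 25.5 kcal/mol. And what is the balance of the whole step? The calculation reports a 1.8 kcal/mol reaction energy, between the two end minima, where the products remain together as an ion pair. The path was traced from one initial conformer. The potential approximates ωB97M-V in def2-TZVPD. The uphill reaction energy belongs to the gas phase. A polar solvent stabilises the ammonium and bromide ions, and there such a ring closure runs downhill.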